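How far along its path does the saddle point of the step `C/[CH:4]=[CH:6]/[CH2:5][SiH2:7]c1ccc(Br)cc1>>C[C@@H:4]([CH:6]=[CH2:5])[SiH2:7]c1ccc(Br)cc1` lie, and where does that place the step among others of its class?

Si7-C4 forms and Si7-C5 breaks: these are the one bond to be made and the one bond to be broken. The step drawn here, read from left to right, is a 1,3-silyl shift of an allylsilane.

The reactant `C/[CH:4]=[CH:6]/[CH2:5][SiH2:7]c1ccc(Br)cc1` has its silicon atom Si7 on the methylene carbon C5. Besides C5, Si7 bears two hydrogens and a bromophenyl group, with the bromine para to silicon. C5 bears two hydrogens and is joined by a single bond to C6. C6 bears one hydrogen and stands in a double bond to C4. C4 bears one hydrogen and a methyl group, and the double bond is drawn trans. The three carbons form a chain with C6 in the middle, C5 at one end and C4 at the other. Silicon sits on the end that bears only hydrogens, while the methyl group sits on the far end of the chain.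

The product `[CH2:5]=[CH:6][C@H:4](C)[SiH2:7]c1ccc(Br)cc1` is an isomer of the reactant, with silicon at the other end of the same chain. C5-C6 rises to a double bond and C6-C4 drops to a single bond. C5 is now a methylene end with two hydrogens, and it carries no silicon. C6 keeps its one hydrogen, and in both structures it is drawn with no bond to silicon. C4 now bears Si7, the methyl group, one hydrogen and C6. These are four different groups, so C4 is a stereocentre, and the product is drawn with one definite configuration there.

The groups on the reacting atoms travel unchanged. The two hydrogens and the bromophenyl group stay on Si7 in both structures, and the methyl group stays on C4. In the bromophenyl group itself, no bond changes. The four atoms Si7, C4, C5 and C6 carry the whole change.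

How far a bond has come means the share that it has made of its change in Wiberg bond order between the path's two ends; energies are electronic, at B3LYP-D3(BJ)/def2-SVP, in the gas phase, counted from the minimum at the reactant end of the path. The barrier comes to 48.1 kcal/mol, the reaction energy to +3.3 kcal/mol. The saddle point has Si7-C4 at 2.29 Å (bond order 0.29) and Si7-C5 at 2.34 Å (bond order 0.27). The 45 steps of its class, computed alike, have a median of 52% for how far the two forming and breaking bonds have come at the saddle point, and eight of ten lie between 50% and 54%; here it is 52% on the mean: this step lies inside that span. Cut in two at their median reaction energy, +4.2 kcal/mol, these steps part so: the less uphill half has its saddle points at a median of 51%, the other half at 53%: in this class the bonds have come less far at the saddle points of the less uphill steps; this step is of the less uphill half. Beside two other classes computed alike, from the most downhill on, each with its median reaction energy and the median of how far the bonds have come at its saddle points: 47 steps of the kind a 1,3-dipolar cycloaddition of a nitrile ylide to an alkyne: -91.4 kcal/mol, 16%; 124 steps of the kind a transfer of two hydrogens from formic acid to a carbonyl group, drawn as one step: -17.4 kcal/mol, 42%; this step's own class, 45 steps: +4.2 kcal/mol, 52%. In 0 of every 100 steps of this step's class the bond that stands in Si7-C4's place is further along at the saddle point than the one in Si7-C5's, in 100 the other way round; in 0 the two are level or no call can be made; in this step Si7-C5 is the further along. On a next step of this step's class allow for 2 points to either side of the class's median: eight of ten or more of its steps lie within that; less far the less uphill that next step is.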